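`[CH2:8]=[CH:2][CH:6]=[CH2:7].O=C1N(C2CC2)C(=O)[CH:1]=[CH:4]1`

Six carbon atoms make up the ring in which everything changes: C8, C2, C6 and C7 of the diene `[CH2:8]=[CH:2][CH:6]=[CH2:7]`, and C1 and C4 of its partner `O=C1[CH:4]=[CH:1]C(=O)N1C1CC1`. Two bonds form, C8-C4 and C7-C1, and they close a six-membered carbocycle onto the imide ring in `O=C1[C@H:4]2[CH2:8][CH:2]=[CH:6][CH2:7][C@H:1]2C(=O)N1C1CC1`. Inside the diene, C2-C6 rises to a double bond, while C8-C2 drops to a single bond, C6-C7 drops to a single bond, and C4-C1 drops to a single bond as well. The transition state is endo.

How high is the barrier of this step? A sceptic has to ask back: in which kind of energy, and counted from where? A convention is needed before any value means anything. In what comes next, the level is ωB97M-V/def2-TZVP//B3LYP-D3(BJ)/def2-SVP in the gas phase and the energies are given in electronic energy, unless something else is named; a barrier is counted from the separated molecules.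

Under that convention the saddle point stands at a barrier in electronic energy above the separated molecules at ωB97M-V/def2-TZVP//B3LYP-D3(BJ)/def2-SVP in the gas phase that comes to 11.5 kcal/mol. What do the vibrations at absolute zero do to it? The answer is a barrier in electronic energy with zero-point energy above the separated molecules at ωB97M-V/def2-TZVP//B3LYP-D3(BJ)/def2-SVP in the gas phase that comes to 13.4 kcal/mol. And with thermal terms added? The calculation finds a barrier in enthalpy above the separated molecules at ωB97M-V/def2-TZVP//B3LYP-D3(BJ)/def2-SVP in the gas phase that comes to 12.5 kcal/mol.

The free energy of activation is the difference in free energy between the transition state and the chosen starting point, and it is the quantity that enters a rate expression. For this step it appears as a barrier in free energy (harmonic, 1 atm) above the separated molecules at ωB97M-V/def2-TZVP//B3LYP-D3(BJ)/def2-SVP in the gas phase that comes to 26.3 kcal/mol. Does it matter how the softest vibrations are handled? With the other treatment the result is a barrier in free energy (low modes after Grimme, 1 atm) above the separated molecules at ωB97M-V/def2-TZVP//B3LYP-D3(BJ)/def2-SVP in the gas phase that comes to 26.8 kcal/mol. Does the standard state matter? Changing it alone leaves a barrier in free energy (harmonic, 1 M) above the separated molecules at ωB97M-V/def2-TZVP//B3LYP-D3(BJ)/def2-SVP in the gas phase that comes to 24.4 kcal/mol, and changing both leaves a barrier in free energy (low modes after Grimme, 1 M) above the separated molecules at ωB97M-V/def2-TZVP//B3LYP-D3(BJ)/def2-SVP in the gas phase that comes to 24.9 kcal/mol.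

So far every value had the same zero. What if the two molecules have already met? The count can also start at the complex they form, and the same saddle point then shows a barrier in electronic energy above the complex of the two partners at ωB97M-V/def2-TZVP//B3LYP-D3(BJ)/def2-SVP in the gas phase that comes to 14.1 kcal/mol. In free energy the complex as zero leads to a barrier in free energy (harmonic, 1 atm) above the complex of the two partners at ωB97M-V/def2-TZVP//B3LYP-D3(BJ)/def2-SVP in the gas phase that comes to 18.1 kcal/mol. How far apart do the two zeros lie at the level of the geometry itself? There, counted from the complex of the two partners the barrier in electronic energy at B3LYP-D3(BJ)/def2-SVP in the gas phase is 4.8 kcal/mol higher than counted from the separated molecules. Keep basis-set superposition in mind: with a double-zeta basis, partners that sit close use each other's basis functions, so the complex and the saddle point both come out a few kcal/mol too low relative to the separated molecules.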